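The groups around the reacting atoms can be read directly from the drawing of the step, `C/[C:5](O)=[CH:3]\C[CH:7](N)[NH:6]C>>C[C:5](O)([CH:3]1C[CH:7]1N)[NH:6]C`. C5 carries a methyl group and a hydroxyl group and is double-bonded to C3. C3 bears one hydrogen and is linked through a methylene group to C7. C7 bears an amino group and N6, and N6 carries a methyl group. On the product side the C7-C3 bond is new, and it closes a three-membered ring made of C3, the methylene carbon and C7. The N6-C5 bond forms, the C7-N6 bond breaks, and C5-C3 drops to a single bond. C5 then carries its methyl and hydroxyl groups, N6 and C3, and C7 keeps its amino group.

The saddle point and the minima on both sides were optimised at B3LYP-D3(BJ)/def2-SVP in the gas phase, and at that saddle point C3, C5, N6 and C7 form a ring of four atoms. Single points on those structures add B3LYP/def2-SVP and M06-2X/def2-TZVP. How high does the saddle point stand above the reactant? How far does that height differ from level to level? And where does the product minimum lie relative to the reactant minimum?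

Here, barriers are counted from the minimum at the reactant end of the path; unless something else is named they are given in electronic energy, in the gas phase, at B3LYP-D3(BJ)/def2-SVP. For the structures as optimised, the calculation finds a barrier in electronic energy above the minimum at the reactant end of the path at B3LYP-D3(BJ)/def2-SVP in the gas phase that comes to 69.3 kcal/mol. The first single point carries a barrier in electronic energy above the minimum at the reactant end of the path at B3LYP/def2-SVP//B3LYP-D3(BJ)/def2-SVP in the gas phase that comes to 71.6 kcal/mol. The second comes out with a barrier in electronic energy above the minimum at the reactant end of the path at M06-2X/def2-TZVP//B3LYP-D3(BJ)/def2-SVP in the gas phase that comes to 72.1 kcal/mol.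

Now the two ends of the path. The optimised minima are separated by a reaction energy in electronic energy between the minima at the two ends of the path at B3LYP-D3(BJ)/def2-SVP in the gas phase that comes to 13.9 kcal/mol. The first single point returns a reaction energy in electronic energy between the minima at the two ends of the path at B3LYP/def2-SVP//B3LYP-D3(BJ)/def2-SVP in the gas phase that comes to 14.0 kcal/mol. The second single point yields a reaction energy in electronic energy between the minima at the two ends of the path at M06-2X/def2-TZVP//B3LYP-D3(BJ)/def2-SVP in the gas phase that comes to 9.3 kcal/mol.

What, then, does the dispersion term contribute to the barrier of this one saddle point? At B3LYP-D3(BJ)/def2-SVP, in electronic energy, the D3(BJ) dispersion term lowers the barrier, counted from the minimum at the reactant end of the path, by 2.3 kcal/mol. What separates the last single-point level from the level of the geometry? In electronic energy in the gas phase, the change from B3LYP-D3(BJ)/def2-SVP to M06-2X/def2-TZVP//B3LYP-D3(BJ)/def2-SVP raises the barrier, counted from the minimum at the reactant end of the path, by 2.8 kcal/mol.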